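We write the step on the board, `O=C1CC[N+:2](=[CH2:3])[N-:4]1.C[C:7]#[C:1]C=O>>C[C:7]1=[C:1](C=O)[N:4]2C(=O)CC[N:2]2[CH2:3]1`, and we start from the bonds it has to make. Two bonds form, C3-C7 and N4-C1. C3-N2 drops to a single bond, and C7-C1 is drawn triple on the left and double on the right. C3 is the methylene carbon on N2, N4 is the ring nitrogen with the negative charge, C7 carries the methyl group and C1 carries the aldehyde group. The five-membered ring on the left stays in the product, and a new five-membered ring closes through C3, C7, C1, N4 and N2. The step drawn here, read from left to right, is a 1,3-dipolar cycloaddition of an azomethine imine to an alkyne.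

We optimise the saddle point and the minima on both sides at B3LYP-D3(BJ)/def2-SVP, and every other level we look at is a single point on those geometries. How high does the saddle point stand above the separated molecules, how far does that number differ from one level to another, and what does the reaction energy come to at each? What follows is electronic energy at B3LYP-D3(BJ)/def2-SVP in the gas phase, with each barrier counted from the separated molecules, wherever nothing else is named. We begin at the geometry's own level. The calculation gives a barrier that comes to 3.4 kcal/mol above the separated molecules, in electronic energy at B3LYP-D3(BJ)/def2-SVP in the gas phase. Across the whole step we find a reaction energy of -62.4 kcal/mol between the separate, relaxed molecules of the two sides, in electronic energy at B3LYP-D3(BJ)/def2-SVP in the gas phase.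

Now the single points, and we write B3LYP/6-31G(d) on the board. Here we have a barrier that comes to 11.1 kcal/mol above the separated molecules, in electronic energy at B3LYP/6-31G(d)//B3LYP-D3(BJ)/def2-SVP in the gas phase. In electronic energy in the gas phase, the change from B3LYP-D3(BJ)/def2-SVP to B3LYP/6-31G(d)//B3LYP-D3(BJ)/def2-SVP raises the barrier, counted from the separated molecules, by 7.7 kcal/mol. For the whole step we note a reaction energy of -52.9 kcal/mol between the separate, relaxed molecules of the two sides, in electronic energy at B3LYP/6-31G(d)//B3LYP-D3(BJ)/def2-SVP in the gas phase.

What happens if we keep that basis set and change the functional? We arrive at a barrier that comes to 5.9 kcal/mol above the separated molecules, in electronic energy at M06-2X/6-31G(d)//B3LYP-D3(BJ)/def2-SVP in the gas phase. In electronic energy in the gas phase, the change from B3LYP-D3(BJ)/def2-SVP to M06-2X/6-31G(d)//B3LYP-D3(BJ)/def2-SVP raises the barrier, counted from the separated molecules, by 2.5 kcal/mol. Beside it we note a reaction energy of -63.6 kcal/mol between the separate, relaxed molecules of the two sides, in electronic energy at M06-2X/6-31G(d)//B3LYP-D3(BJ)/def2-SVP in the gas phase.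

And if we keep that functional and change the basis set? The board now carries a barrier that comes to 7.8 kcal/mol above the separated molecules, in electronic energy at M06-2X/6-311+G(d,p)//B3LYP-D3(BJ)/def2-SVP in the gas phase. In electronic energy in the gas phase, the change from B3LYP-D3(BJ)/def2-SVP to M06-2X/6-311+G(d,p)//B3LYP-D3(BJ)/def2-SVP raises the barrier, counted from the separated molecules, by 4.4 kcal/mol. The step as a whole stands at a reaction energy of -57.9 kcal/mol between the separate, relaxed molecules of the two sides, in electronic energy at M06-2X/6-311+G(d,p)//B3LYP-D3(BJ)/def2-SVP in the gas phase.

One level remains, with a new functional and a new basis set, ωB97M-V/def2-TZVP. The calculation has a barrier that comes to 9.7 kcal/mol above the separated molecules, in electronic energy at ωB97M-V/def2-TZVP//B3LYP-D3(BJ)/def2-SVP in the gas phase. In electronic energy in the gas phase, the change from B3LYP-D3(BJ)/def2-SVP to ωB97M-V/def2-TZVP//B3LYP-D3(BJ)/def2-SVP raises the barrier, counted from the separated molecules, by 6.3 kcal/mol. We close the column with a reaction energy of -59.4 kcal/mol between the separate, relaxed molecules of the two sides, in electronic energy at ωB97M-V/def2-TZVP//B3LYP-D3(BJ)/def2-SVP in the gas phase.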